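The forecaster pictured this change as a ring coming open: `CO[C:1]1=[C:2](OC)[C@@H:5](COC(C)=O)[C:3]1=O>>CO[C:1](/[C:2](OC)=[CH:5]\COC(C)=O)=[C:3]=O`.

As drawn, from left to right, this step is an electrocyclic ring opening of a cyclobutenone to a vinylketene.

What do the drawn structures hold? The reactant has a four-membered ring. Going round it, one meets C1, C2, C5 and C3. C1 and C2 are joined by the ring double bond, and each carries a methoxy group. C5 is the saturated ring carbon, with one hydrogen and the acetoxymethyl group. C3 carries the carbonyl oxygen. The product has no ring. C3-C5 breaks, C3-C1 rises to a double bond, C2-C5 rises to a double bond, and C1-C2 drops to a single bond. C1 and C3 now form the ketene unit, and C5 keeps its hydrogen and its side chain.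

How high should the climb be? The forecaster reasoned that the sigma bond would have to be largely broken before the new conjugation was established. It judged that the two methoxy groups would give only limited help. It concluded that the opening would need thermal activation.

Where should the saddle point sit? The forecaster expected the opening of the ring and the extended conjugation of the vinylketene to make the step downhill or close to thermoneutral. It reasoned that the transition state would not be strongly shifted either way. The forecaster expected C3-C5 to be stretched to a point between the intact bond and the separated termini. A central transition state was expected.

How high is the climb? The level is B3LYP-D3(BJ)/def2-SVP in the gas phase and the energies are given in electronic energy, unless something else is named; a barrier is counted from the reactant at its lowest located minimum. The calculation finds a 26.2 kcal/mol barrier in electronic energy above the reactant at its lowest located minimum at B3LYP-D3(BJ)/def2-SVP in the gas phase. The blind forecast of 29.0 kcal/mol for the barrier in electronic energy above the reactant at its lowest located minimum at B3LYP-D3(BJ)/def2-SVP in the gas phase was 2.8 kcal/mol too high. The overall balance of the step is a reaction energy in electronic energy between the separate, relaxed molecules of the two sides at B3LYP-D3(BJ)/def2-SVP in the gas phase that comes to 13.4 kcal/mol. At this level the step is uphill, and the forecast that it would be downhill or close to thermoneutral does not hold.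

How many stages does the path have? The path runs in one stage.

How far has the breaking bond stretched at the saddle point? The optimised structures have C3-C5 measuring 1.57 Å at the reactant end of the path and C3-C5 measuring 2.27 Å at the transition state. The forecast of 2.15 Å for C3-C5 was 0.12 Å too short, which counts as a hit.

What do the charges and the bonds look like at that point? The bond orders are of Wiberg's kind, in the IAO basis and the charges are IAO charges. The carbonyl end of the breaking bond has C3 with a charge of 0.33 e at the reactant end of the path and C3 with a charge of 0.37 e at the transition state. The ring carbon at its other end has C5 with a charge of -0.16 e at the reactant end of the path and C5 with a charge of -0.28 e at the transition state. For the bonds, the saddle point shows a bond order of 0.32 for C3-C5, and C3-C5 has made 68% of its change in bond order. The three remaining bonds stand at a bond order of 1.35 for C3-C1, a bond order of 1.30 for C2-C5 and a bond order of 1.23 for C1-C2. The blind forecast that the transition state would be central does not hold: the transition state is late.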